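At the reactant end of the path, two molecules stand side by side, and every bond in them is still as drawn. The case under discussion is `C/[CH:2]=[N+:9](/C)[O-:6].FC(F)(F)[N:3]=[CH2:1]>>C[C@H:2]1[N:9](C)[O:6][N:3](C(F)(F)F)[CH2:1]1`. The step drawn here, read from left to right, is a 1,3-dipolar cycloaddition of a nitrone to an imine. This way round is computed here as a rival to the other one; whether partners of these two kinds take it in an experiment is not said here.

The structures carry a good deal of what has to be said. In the nitrone `C/[CH:2]=[N+:9](/C)[O-:6]`, C2 bears a methyl group and is doubly bonded to N9. N9 bears a second methyl group and the formal positive charge, and it is also bonded to O6, which bears the formal negative charge. In the imine `FC(F)(F)[N:3]=[CH2:1]`, a methylene end, C1, is doubly bonded to N3, and the trifluoromethyl group stands on N3.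

The drawing fixes the pairing: C2 meets C1, and O6 meets N3. Two bonds form, C2-C1 and O6-N3. C2-N9 drops to a single bond, and C1-N3 drops to a single bond. The product `C[C@@H:2]1[CH2:1][N:3](C(F)(F)F)[O:6][N:9]1C` is a five-membered ring. Going round it, one meets C2, N9, O6, N3 and C1, and each methyl group and the trifluoromethyl group stays on the atom that bore it. The transition state treated here has the exo shape.

For the energies that come next, barriers are counted from the complex of the two partners; unless something else is named they are given in electronic energy, in the gas phase, at B3LYP-D3(BJ)/def2-SVP. For the bonds, charges are IAO charges and bond orders are Wiberg bond orders in the IAO basis.

The atoms to watch along the path are the pairs C2 and C1, and O6 and N3. 3% into the stretch of the path in which the bonds change, the electronic energy at B3LYP-D3(BJ)/def2-SVP in the gas phase stands at 3.9 kcal/mol above the complex of the two partners; C2-C1 is 2.61 Å long (bond order 0.08), O6-N3 is 2.59 Å long (0.05).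

Where does the transition state lie? The transition state lies at 50% of the stretch of the path in which the bonds change. How high does it stand? The calculation gives a barrier of 16.1 kcal/mol in electronic energy above the complex of the two partners at B3LYP-D3(BJ)/def2-SVP in the gas phase. Beside it stands a barrier of 20.6 kcal/mol in electronic energy above the complex of the two partners at ωB97M-V/def2-TZVP//B3LYP-D3(BJ)/def2-SVP in the gas phase.

Which of the two new bonds has come further at that saddle point? C2-C1 is further along than O6-N3 at the transition state. How far have the two forming bonds come there, counted in bond order? The two forming bonds have made 46% of their change in bond order at the transition state, on average: by that measure (under 40% early, over 60% late) it is central; where it lies on the way, in per cent of the stretch, is another measure.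

At what point of the stretch does each new bond stand midway? C2-C1 is half changed at 45% of the stretch of the path in which the bonds change, and O6-N3 is half changed at 67% of that stretch. Do C2-C1 and O6-N3 change together or one after the other? Along the path C2-C1 changes before O6-N3. The path has a single stage.

The next place to look is at O6 and N3, with C2 and C1 beside them. 97% into the stretch of the path in which the bonds change, the electronic energy at B3LYP-D3(BJ)/def2-SVP in the gas phase stands at 10.3 kcal/mol above the complex of the two partners; C2-C1 is 1.58 Å long (bond order 0.93), O6-N3 is 1.65 Å long (0.76). The step as a whole comes with an 8.5 kcal/mol reaction energy in electronic energy between the minima at the two ends of the path at B3LYP-D3(BJ)/def2-SVP in the gas phase.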